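I start from the drawing: `C=C/[CH:3]=[C:2](C(C)C)\[CH:9]=[CH:5]/[CH3:8]>>C=C[CH2:3]/[C:2](C(C)C)=[CH:9]\[CH:5]=[CH2:8]`. The forecaster pictured a cyclic array with H8 roughly midway between C8 and C3. As drawn, from left to right, this step is a [1,5]-sigmatropic hydrogen shift.

I read the atoms one at a time. C8 is the methyl end and carries H8. C5 and C9 share a double bond. C2 carries the isopropyl group and shares a double bond with C3. C3 carries the vinyl group. On the right, the former H8 sits on C3. So H8-C8 breaks and H8-C3 forms. C8-C5 rises to a double bond. C9-C2 rises to a double bond as well. C5-C9 drops to a single bond. C2-C3 drops to a single bond as well. I commit to that reading and move on.

What should the substituents do? The forecaster judged the vinyl group at C3 to be the important one. It reasoned that this group extended the conjugation of the triene on the left. It reasoned that C3 would become tetrahedral on the right and cut that vinyl group off from the remaining diene. The step should therefore trade a conjugated triene for a diene plus an isolated alkene and should run uphill. An uphill shift should push the transition state toward the product side. The forming bond H8-C3 should then be somewhat shorter than the breaking bond H8-C8. The forecaster judged the structure close enough to symmetric to call it central. The barrier should be raised above that of the unsubstituted parent. The forecaster thought radical-like stabilisation at C3 might partly offset that penalty. It guessed one figure for the barrier and one length for each of H8-C3 and H8-C8.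

Now to the calculation. Energies are given in electronic energy at ωB97M-V/def2-TZVP//B3LYP-D3(BJ)/def2-SVP in the gas phase and a barrier is counted from the reactant at its lowest located minimum, unless something else is named. For the step as a whole I take a reaction energy of 4.4 kcal/mol at ωB97M-V/def2-TZVP//B3LYP-D3(BJ)/def2-SVP in the gas phase, in electronic energy, between the reactant and the product, each at its lowest located minimum. How high is the climb? The answer is a 42.2 kcal/mol barrier at ωB97M-V/def2-TZVP//B3LYP-D3(BJ)/def2-SVP in the gas phase, in electronic energy, above the reactant at its lowest located minimum. The blind forecast of 38.0 kcal/mol for the barrier in electronic energy above the reactant at its lowest located minimum at ωB97M-V/def2-TZVP//B3LYP-D3(BJ)/def2-SVP in the gas phase was 4.2 kcal/mol too low.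

Next, the hydrogen. I take the side of C8. The path opens with an H8-C8 distance of 1.10 Å at the reactant end of the path. The optimised saddle structure has an H8-C8 distance of 1.42 Å at the transition state. The forecast of 1.48 Å for H8-C8 was 0.06 Å too long, which counts as a hit. Then the side of C3. The path closes with an H8-C3 distance of 1.11 Å at the product end of the path. The saddle structure has an H8-C3 distance of 1.47 Å at the transition state. The forecast of 1.42 Å for H8-C3 was 0.05 Å too short, which counts as a hit. Set beside each other, H8-C3 at the transition state, 1.47 Å, is longer than H8-C8, 1.42 Å.

One convention for what comes next: the bond orders are of Wiberg's kind, in the IAO basis and the charges are IAO charges, at B3LYP-D3(BJ)/def2-SVP. The two bonds to H8 show H8-C3 with a bond order of 0.43 at the transition state and H8-C8 with a bond order of 0.47. The carbon chain carries C8-C5 with a bond order of 1.42 and C9-C2 with a bond order of 1.49. Beside those stand C5-C9 with a bond order of 1.39 and C2-C3 with a bond order of 1.27.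

What do the atoms carry? The charges start from H8 with a charge of 0.14 e at the reactant end of the path, C8 with a charge of -0.39 e and C3 with a charge of -0.17 e. Beside them stand H8 with a charge of 0.14 e at the transition state, C8 with a charge of -0.35 e and C3 with a charge of -0.22 e.

How does the path run? The path has a single stage. Along the path H8-C8 and H8-C3 change together.

One question remains: where on the path does the saddle point stand? H8-C3 stands at 46% of its change in bond order at the transition state. H8-C8 stands at 51% of its change in bond order. The two forming and breaking bonds have made 49% of their change in bond order on average. The blind forecast that the transition state would be central holds: this is a central transition state.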